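Two bonds have to break in `N#C[C:1]1=[C:8](C#N)[C@@:4]2(C=O)[CH:3]=[CH:7][C@@H:9]1[CH2:10][CH2:11]2>>N#C[c:1]1[c:8](C#N)[c:4](C=O)[cH:3][cH:7][cH:9]1.[CH2:10]=[CH2:11]`: C4-C11 and C9-C10. No bond forms between atoms that were apart; the bridge made of C10 and C11 leaves the ring system. C10-C11 rises to a double bond, and that two-carbon unit goes off as ethylene. C4 carries the aldehyde group, C1 and C8 carry the cyano groups, and the ring through C1, C8, C4, C3, C7 and C9 ends as the arene. As drawn, from left to right, this step is a retro-Diels-Alder loss of an alkene from a bicyclooctadiene to an arene.

For a synthetic chemist the questions are plain. How high is the saddle point between the bicyclic compound and the two products? How much does that number depend on the choice of level? And on which side of zero does the balance between the two sides of the equation land?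

The saddle point and the minima on both sides were optimised at B3LYP-D3(BJ)/def2-SVP, and every other level here is a single point on those same geometries. What follows is electronic energy at B3LYP-D3(BJ)/def2-SVP in the gas phase, with each barrier counted from the reactant at its lowest located minimum, wherever nothing else is named.

Take the dispersion term on its own. At B3LYP-D3(BJ)/def2-SVP, in electronic energy, the D3(BJ) dispersion term lowers the barrier, counted from the reactant at its lowest located minimum, by 1.1 kcal/mol. The next level has another basis set and leaves the dispersion term out: going from B3LYP-D3(BJ)/def2-SVP to B3LYP/6-31G(d)//B3LYP-D3(BJ)/def2-SVP, in electronic energy in the gas phase, moves the barrier, counted from the reactant at its lowest located minimum, by 0.6 kcal/mol: the two values count as about the same. Another functional on that same basis set is the final level to try, and going from B3LYP-D3(BJ)/def2-SVP to M06-2X/6-31G(d)//B3LYP-D3(BJ)/def2-SVP, in electronic energy in the gas phase, raises the barrier, counted from the reactant at its lowest located minimum, by 5.6 kcal/mol.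

Now the barriers themselves, in that order. The calculation arrives at a 26.5 kcal/mol barrier at B3LYP-D3(BJ)/def2-SVP in the gas phase, in electronic energy, above the reactant at its lowest located minimum. Beside that stands a 27.6 kcal/mol barrier at B3LYP/def2-SVP//B3LYP-D3(BJ)/def2-SVP in the gas phase, in electronic energy, above the reactant at its lowest located minimum. With the basis set changed comes a 27.1 kcal/mol barrier at B3LYP/6-31G(d)//B3LYP-D3(BJ)/def2-SVP in the gas phase, in electronic energy, above the reactant at its lowest located minimum. The other functional gives a 32.1 kcal/mol barrier at M06-2X/6-31G(d)//B3LYP-D3(BJ)/def2-SVP in the gas phase, in electronic energy, above the reactant at its lowest located minimum.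

That leaves the balance between the bicyclic compound on one side and the arene plus ethylene on the other, taken in the same order. The opening entry is a reaction energy of -0.9 kcal/mol at B3LYP-D3(BJ)/def2-SVP in the gas phase, in electronic energy, between the separate, relaxed molecules of the two sides. Next stands a reaction energy of -8.9 kcal/mol at B3LYP/def2-SVP//B3LYP-D3(BJ)/def2-SVP in the gas phase, in electronic energy, between the separate, relaxed molecules of the two sides. Then comes a reaction energy of -9.1 kcal/mol at B3LYP/6-31G(d)//B3LYP-D3(BJ)/def2-SVP in the gas phase, in electronic energy, between the separate, relaxed molecules of the two sides. For the other functional the figure is a reaction energy of 4.6 kcal/mol at M06-2X/6-31G(d)//B3LYP-D3(BJ)/def2-SVP in the gas phase, in electronic energy, between the separate, relaxed molecules of the two sides.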